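The bonds to be made and broken can be read off the labelled reaction, `N(c1[c:8]cc(S(=O)(Nc2sc(S(N)(=O)=O)nn2)=O)cc1F)(C(=O)C)C[CH:6]=[CH2:3]>>s1c(S(=O)(N)=O)nnc1NS(=O)(=O)c1cc(c2N(C[C@H:6]([CH2:3])[c:8]2c1)C(=O)C)F`. C6-C8 forms, joining C8, the radical carbon of the benzene ring, to C6 of the allyl group. C3-C6 drops to a single bond, and the drawing shows no bond breaking outright. C8 stands next to the ring carbon that carries the nitrogen, and that nitrogen bears the acetyl group and the allyl group. C6 is the inner alkene carbon of that allyl group, one methylene away from the nitrogen; C3 is its terminal carbon. On the other side of the nitrogen-bearing ring carbon stands the fluorine, and the sulfonyl substituent is para to the nitrogen. The product has a five-membered ring fused to the benzene ring. Its unpaired electron is drawn on C3, a methylene carbon outside that ring. The step is an attack of an aryl radical on an allyl group that makes a five-membered ring.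

The drawing leaves the saddle point open. How far apart are C6 and C8 at the saddle, and how long is C3-C6 there? The calculation yields C6-C8 of length 2.32 Å at the saddle point, with C3-C6 at 1.34 Å at the transition state. The allyl group of the reactant has C3-C6 of length 1.33 Å at the path's reactant end. The closed ring has a C6-C8 length of 1.52 Å at the product end, and its methylene arm has C3-C6 measuring 1.48 Å in the path's last minimum.

How high is the barrier, and what energy separates reactant and product? For these energies, barriers start from the reactant-side minimum, in gas-phase free energy (298 K, 1 atm, low modes treated after Grimme). A neural network potential named OrbMol v2 produced both energies and geometries. Closure of the ring faces a 2.5 kcal/mol barrier. The step as a whole carries a -33.6 kcal/mol reaction energy from one end of the path to the other. The path began from a single starting conformer. The potential mimics ωB97M-V with def2-TZVPD.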